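`O=[N+]([O-])c1ccc([C:5]#[N+:1][CH2-:4])cc1.c1cc([C:7]#[CH:8])co1>>O=[N+]([O-])c1ccc([C:5]2=[N:1][CH2:4][CH:8]=[C:7]2c2ccoc2)cc1`

`O=[N+]([O-])c1ccc([C:5]#[N+:1][CH2-:4])cc1.c1coc([C:7]#[CH:8])c1>>O=[N+]([O-])c1ccc([C:5]2=[N:1][CH2:4][CH:8]=[C:7]2c2ccco2)cc1`

Taken from left to right as drawn, the one reaction is a 1,3-dipolar cycloaddition of a nitrile ylide to an alkyne and so is the other.

The single change between the two structures lies in the furan ring attached to the alkyne: the 3-furyl member joins it through a ring carbon one atom removed from the ring oxygen, the 2-furyl member through the ring carbon bonded to that oxygen. The left-hand side of each reaction holds two molecules. One is the same nitrile ylide in both: C5 bears a nitrophenyl group and is triple-bonded to N1, which carries a positive formal charge, and N1 is bonded to the methylene end C4, which carries a negative formal charge. The other is a terminal alkyne, with the furyl group on C7 and a hydrogen on C8. The right-hand side of each reaction holds one molecule, built on a five-membered ring of C5, N1, C4, C8 and C7, and that ring bears no formal charges. It has two bonds that the left-hand side lacks: C5-C7 and C4-C8, each a new bond. No bond is gone outright. C7-C8, a triple bond on the left, stands as a double bond in the ring, and the carbon-nitrogen triple bond of the ylide stands as a ring double bond. The furyl group sits directly on C7, an atom whose bonds change: on the alkyne carbon at the left, and at the right on the ring carbon between C5 and C8.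

Neither the kind of energy nor the medium changes: each number is an electronic reaction energy in the gas phase; lower means further towards the negative; at 1.0 kcal/mol or less apart, two reaction energies are too close to call; structures are not part of the comparison: reactants and products are those optimised at B3LYP-D3(BJ)/def2-SVP for both levels; both reaction energies are defined alike: the difference between the separate, relaxed molecules of the two sides, with the left-hand side subtracted.

The 3-furyl member has a reaction energy of -91.8 kcal/mol at B3LYP-D3(BJ)/def2-SVP, the 2-furyl member one of -92.9 kcal/mol: the 2-furyl member is lower in reaction energy by 1.1 kcal/mol.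

For the reaction energy at ωB97M-V/def2-TZVP the calculation returns -96.7 kcal/mol for the 3-furyl member and -97.9 kcal/mol for the 2-furyl member; the two differ by 1.2 kcal/mol, with the 2-furyl member the lower.

The difference, the 2-furyl member's reaction energy less the 3-furyl member's, is itself a reaction energy: that of a formal exchange, the 2-furyl member's reaction run forwards and the 3-furyl member's run backwards.

The shifts from B3LYP-D3(BJ)/def2-SVP to ωB97M-V/def2-TZVP are -4.9 kcal/mol (the 3-furyl member) and -5.0 kcal/mol (the 2-furyl member); that takes the difference from -1.1 kcal/mol to -1.2 kcal/mol: a change of 0.1 kcal/mol.

The count for this class covers 175 pairs built from 187 reactions: 0.3 kcal/mol is the median size of a difference's change, 2.7 kcal/mol that of a reaction energy's shift; in eight pairs out of ten the change is 0.8 kcal/mol or less; of 99 pairs with a lower member at B3LYP-D3(BJ)/def2-SVP, that member is still the lower at ωB97M-V/def2-TZVP in 86, the other one in none, and the call is too close in 13; this pair is part of that count.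

Looking ahead to the next pair of this class, take the difference as it stands at B3LYP-D3(BJ)/def2-SVP and use that value at ωB97M-V/def2-TZVP: eight pairs out of ten stay within 0.8 kcal/mol; the lower member stays the lower in 86 of 99 pairs that can be ranked; for a single reaction energy the median shift is 2.7 kcal/mol, two times the difference's 0.3 kcal/mol or more; what is measured is the change of level, not the error of either level.

Held against that rule, this pair's difference changes by 0.1 kcal/mol, within the rule's 0.8 kcal/mol; and the 2-furyl member keeps the lower reaction energy from B3LYP-D3(BJ)/def2-SVP to ωB97M-V/def2-TZVP.

How often such an estimate holds was counted on some computed cases of the class; for further cases it may hold less often.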